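`Br[C:3](=[CH2:7])[CH:4]=[O:8].CCO[CH:9]=[CH2:2]`

On seeing the two structures, the forecaster thought of a cycloaddition between a four-atom unit and a two-atom unit. The four atoms C7, C3, C4 and O8 belong to one molecule, while C2 and C9 belong to the other. The forecaster reasoned that the carbonyl group and the bromine on C3 should leave the four-atom unit short of electrons. It reasoned that the ethoxy group on C9 would push electron density toward C2. The forecaster concluded that such a pairing should give a barrier on the low side for a cycloaddition. It expected the carbon-carbon bond to be the more developed one at the saddle point, and it expected the carbon-oxygen bond to remain long there. The forecaster inferred that the transition state should therefore sit early on the path.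

What has to be known before any of this can be weighed? To begin with, names: partner A is `[CH2:7]=[C:3](Br)[CH:4]=[O:8]`, which bears C3, C4, C7 and O8, and partner B is `[CH2:2]=[CH:9]OCC`, which bears C2 and C9. As drawn, the whole change is `Br[C:3](=[CH2:7])[CH:4]=[O:8].CCO[CH:9]=[CH2:2]>>CCO[C@@H:9]1[CH2:7][C:3](Br)=[CH:4][O:8][CH2:2]1`. C7-C9 forms and O8-C2 forms, so a six-membered ring closes in the product `CCO[C@H:9]1[CH2:2][O:8][CH:4]=[C:3](Br)[CH2:7]1`. C3-C4 rises to a double bond. C7-C3 drops to a single bond, and so do C4-O8 and C9-C2.

Does the change pass through an intermediate? In the calculation the path runs in one stage, and the endo saddle point has a single imaginary frequency of 553i cm-1.

How long is the carbon-carbon contact at that point? The optimised structure has C7-C9 at 2.08 Å at the transition state. The forecast of 2.05 Å for C7-C9 came out 0.03 Å too short, which counts as a hit.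

And the contact to oxygen? The same geometry places O8-C2 at 2.05 Å. For this second distance, the forecast of 2.75 Å for O8-C2 came out 0.70 Å too long.

Distances alone do not say how much bonding is present, and a definition is needed: by bond order is meant the Wiberg bond order in the IAO basis, by charge the IAO charge, at B3LYP-D3(BJ)/def2-SVP. With that settled, C7-C9 has made 46% of its change in bond order at the transition state, and O8-C2 has made 39% of its change in bond order. Over both, the two forming bonds have made 42% of their change in bond order on average. Where on the path does that place the saddle point? The blind forecast that the transition state would be early does not hold: this is a central transition state.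

How much charge passes between the molecules? Here partner B has given up 0.24 e of charge at the transition state.

What remains is the height of the climb, and a number of that kind needs a convention: what follows is electronic energy with zero-point energy at ωB97X-D/def2-TZVP on geometries from B3LYP-D3(BJ)/def2-SVP in the gas phase wherever nothing else is named, with each barrier counted from the complex of the two partners. What does it cost to bend each molecule into shape? By the computed decomposition, the 18.3 kcal/mol of electronic energy to distort partner A, the 16.1 kcal/mol of electronic energy to distort partner B and the electronic interaction energy of -13.1 kcal/mol between them add up to the barrier of 21.3 kcal/mol in electronic energy above the separated molecules at B3LYP-D3(BJ)/def2-SVP in the gas phase. How high, then, is the barrier from the complex? The computed value is a 32.6 kcal/mol barrier in electronic energy with zero-point energy above the complex of the two partners at ωB97X-D/def2-TZVP//B3LYP-D3(BJ)/def2-SVP in the gas phase. Against that figure, the blind forecast of 16.5 kcal/mol for the barrier in electronic energy with zero-point energy above the complex of the two partners at ωB97X-D/def2-TZVP//B3LYP-D3(BJ)/def2-SVP in the gas phase came out 16.1 kcal/mol too low.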